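As drawn, the reaction is `CS/[CH:1]=[CH:6]/[C:5](C)=[CH2:3].N#C[C:9]#[CH:4]>>CS[C@H:1]1[CH:6]=[C:5](C)[CH2:3][C:9](C#N)=[CH:4]1`. The step drawn here, read from left to right, is a Diels-Alder reaction with an alkyne as the dienophile.

The diene carries two groups. A methylthio group sits on C1, one end of the diene, and a methyl group sits on C5, an inner carbon of the diene. C6, the other inner carbon, stands between them and carries one hydrogen. C3, the other end, is a methylene end with two hydrogens. The diene reads C1, C6, C5, C3 along its chain, with double bonds C6-C1 and C3-C5 and a single bond C5-C6 between them. In the alkyne, C9 and C4 are joined by a triple bond, C9 carries the cyano group, and C4 carries one hydrogen.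

The labels say which end meets which. C3, the methylene end, bonds to C9, the carbon with the cyano group. C1, the carbon with sulfur, bonds to C4, the carbon with the hydrogen. Two bonds form, C3-C9 and C1-C4. No bond breaks. C5-C6 rises to a double bond, C3-C5 drops to a single bond and C6-C1 drops to a single bond. C9-C4, a triple bond in the alkyne, is a double bond in the product. At the saddle point the reacting atoms form a ring of six atoms: C1, C6, C5, C3, C9 and C4.

The product has a new six-membered carbon ring with two double bonds, C5-C6 and C9-C4. C1 now bears sulfur and one hydrogen, and it is a stereocentre drawn in one configuration.

In this class two molecules meet at the saddle point; level, geometries and harmonic frequencies: B3LYP-D3(BJ)/def2-SVP; ideal gases, 298.15 K, 1 atm each; barriers count from the separated molecules. A Gibbs free energy of activation adds to the electronic barrier the changes in zero-point energy, thermal enthalpy and, times minus the temperature, entropy. In electronic energy 12.8 kcal/mol, in free energy 25.2 kcal/mol: this reaction's correction comes to +12.4 kcal/mol. Two molecules become one unit at the saddle point, so free motion turns into vibration: the entropy term alone comes to +12.3 kcal/mol. Four in five of 78 counted reactions of the class show a correction from +11.3 kcal/mol to +12.6 kcal/mol, median +12.2 kcal/mol; here it lies inside that range. For a further reaction of the class: its electronic barrier plus 12.2 kcal/mol, margin 0.9 kcal/mol: enough in at least four of five counted reactions. 12.8 kcal/mol plus 12.2 kcal/mol makes 25.0 kcal/mol; computed: 25.2 kcal/mol; the gap, 0.2 kcal/mol, lies inside the margin.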